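`Clc1ccccc1[C:6]#[N+:4][CH-:9]/[CH:1]=[CH:2]\[CH3:7]`

Which number is "the barrier" of this step, when several get quoted for one saddle point?

Look at the structures before any number. The nitrile carbon C6 carries a chlorophenyl ring and is triple-bonded to N4, which bears a formal positive charge. N4 is joined to C9, which bears a formal negative charge. C9 is joined to C1, C1 is double-bonded to C2, and C2 carries the methyl carbon C7 with its hydrogen H7. Here is the step as drawn: `Clc1ccccc1[C:6]#[N+:4][CH-:9]/[CH:1]=[CH:2]\[CH3:7]>>Clc1ccccc1/[CH:6]=[N:4]/[CH:9]=[CH:1]\[CH:2]=[CH2:7]`. As drawn, from left to right, this step is a [1,6] shift of hydrogen from a methyl group, cis to the dipole on the far carbon of the vinyl group, to the nitrile carbon of a C-vinyl nitrile ylide, giving a 2-azatriene.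

Reading the two sides, H7-C6 forms and H7-C7 breaks. C7-C2 rises to a double bond, C1-C9 rises to a double bond, C2-C1 drops to a single bond, and C6-N4 drops from a triple to a double bond.

Your question now comes apart into two questions. What height does the saddle point have in each kind of energy? And from which point on the energy surface is that height counted?

Let us fix a reference before quoting anything. Here the level is ωB97M-V/def2-TZVP//B3LYP-D3(BJ)/def2-SVP in the gas phase, energies are told in electronic energy and a barrier is measured from the reactant at its lowest located minimum, save where something else is named. On that footing the calculation finds a barrier that comes to 13.8 kcal/mol in electronic energy above the reactant at its lowest located minimum at ωB97M-V/def2-TZVP//B3LYP-D3(BJ)/def2-SVP in the gas phase. Now take the kinds of energy one at a time, moving away from that bare electronic value.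

Zero-point energy comes next, with a barrier that comes to 11.9 kcal/mol in electronic energy with zero-point energy above the reactant at its lowest located minimum at ωB97M-V/def2-TZVP//B3LYP-D3(BJ)/def2-SVP in the gas phase. Enthalpy is the next stop, and there we meet a barrier that comes to 10.9 kcal/mol in enthalpy above the reactant at its lowest located minimum at ωB97M-V/def2-TZVP//B3LYP-D3(BJ)/def2-SVP in the gas phase. For free energy the computed result is a barrier that comes to 13.8 kcal/mol in free energy (harmonic, 1 atm) above the reactant at its lowest located minimum at ωB97M-V/def2-TZVP//B3LYP-D3(BJ)/def2-SVP in the gas phase. A separate treatment of the low modes yields a barrier that comes to 13.2 kcal/mol in free energy (low modes after Grimme, 1 atm) above the reactant at its lowest located minimum at ωB97M-V/def2-TZVP//B3LYP-D3(BJ)/def2-SVP in the gas phase.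

A standard state fixes the reference concentration or pressure at which the free energy of each dissolved species is quoted. Switching that reference brings us to the last two entries. With the harmonic treatment, the new reference has a barrier that comes to 13.8 kcal/mol in free energy (harmonic, 1 M) above the reactant at its lowest located minimum at ωB97M-V/def2-TZVP//B3LYP-D3(BJ)/def2-SVP in the gas phase. With the low modes treated as before, it has a barrier that comes to 13.2 kcal/mol in free energy (low modes after Grimme, 1 M) above the reactant at its lowest located minimum at ωB97M-V/def2-TZVP//B3LYP-D3(BJ)/def2-SVP in the gas phase.

Where does the count start? Everything quoted so far shares the zero named above. The path also has a minimum of its own at its reactant end. The same saddle point has a barrier that comes to 12.8 kcal/mol in electronic energy above the minimum at the reactant end of the path at ωB97M-V/def2-TZVP//B3LYP-D3(BJ)/def2-SVP in the gas phase.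

Now to where the step leads. The step has a reaction energy that comes to -24.1 kcal/mol in electronic energy between the minima at the two ends of the path at ωB97M-V/def2-TZVP//B3LYP-D3(BJ)/def2-SVP in the gas phase. It shows a reaction energy that comes to -19.0 kcal/mol in electronic energy between the minima at the two ends of the path at B3LYP-D3(BJ)/def2-SVP in the gas phase.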